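`C[c:5]1[n:3][n:6][n:7](-c2ccncc2)[n:9]1`

A: Start with the groups. A methyl group sits on C5, and a pyridine ring sits on N7, joined through the ring carbon that stands opposite the pyridine nitrogen.

B: And the other ring atoms?

A: The central ring is five-membered, with four nitrogen atoms and one carbon atom. N3 and N6 carry no substituent and form the stretch of ring between C5 and N7. N9 carries none either and links N7 to C5 on the other side.

B: Write out the step.

A: As drawn, it is `C[c:5]1[n:3][n:6][n:7](-c2ccncc2)[n:9]1>>C[C:5]#[N+:9][N-:7]c1ccncc1.[N:3]#[N:6]`.

B: Name it.

A: The step drawn here, read from left to right, is a loss of dinitrogen from a 2,5-disubstituted tetrazole to a nitrile imine.

B: Which bonds are lost?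

A: C5-N3 breaks and N7-N6 breaks, so the pair N3 and N6 leaves the ring as one small molecule. Those two atoms are joined by a triple bond in the drawn product. The other product keeps the chain of C5, N9 and N7, with the methyl group at one end and the pyridine ring at the other. As drawn, that chain has a triple bond between C5 and N9, a formal plus on N9 and a formal minus on N7.

B: Two bonds break, then, and the drawing leaves the questions open. Do they change together or one after the other? And where on the path does the transition state lie?

A: We can follow the path for both, once the terms are clear. Unless something else is named, an energy here is an electronic energy at B3LYP-D3(BJ)/def2-SVP in the gas phase, and a barrier is counted from the minimum at the reactant end of the path. By bond order is meant the Wiberg bond order in the IAO basis, by charge the IAO charge.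

B: Good. What do we look at along the way?

A: The two ring bonds that break are what to watch. In the calculation, at 51% of the stretch of the path in which the bonds change the electronic energy at B3LYP-D3(BJ)/def2-SVP in the gas phase is 35.5 kcal/mol above the minimum at the reactant end of the path, with C5-N3 at 1.61 Å (bond order 0.77), N7-N6 at 2.13 Å (0.41).

B: Which of the two changes first?

A: Along the path N7-N6 changes before C5-N3. N7-N6 is half changed at 32% of the stretch of the path in which the bonds change, and C5-N3 is half changed at 55% of that stretch.

B: Does anything stop on the way, an intermediate between the two breaks?

A: The path has a single stage.

B: Then there is one saddle point to place. Where is it?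

A: Judged by how far the bond changes have come, the transition state is late: the transition state lies at 60% of the stretch of the path in which the bonds change.

B: And how high does it stand?

A: The climb to it comes out as a 37.4 kcal/mol barrier in electronic energy above the minimum at the reactant end of the path at B3LYP-D3(BJ)/def2-SVP in the gas phase. Beside it stands a 44.9 kcal/mol barrier in electronic energy above the minimum at the reactant end of the path at ωB97M-V/def2-TZVP//B3LYP-D3(BJ)/def2-SVP in the gas phase.

B: Now the close of the stretch in which the bonds change. Where do the two ring bonds stand there, and what about the energy relative to the two ends of the path?

A: At 100% of the stretch of the path in which the bonds change the electronic energy at B3LYP-D3(BJ)/def2-SVP in the gas phase is 24.2 kcal/mol above the minimum at the reactant end of the path, with C5-N3 at 2.44 Å (bond order 0.06), N7-N6 at 2.49 Å (0.07). The point at 100% of that stretch is not the path's end: its energy stands 8.2 kcal/mol above the minimum at the product end of the path. The step has a reaction energy in electronic energy between the minima at the two ends of the path at B3LYP-D3(BJ)/def2-SVP in the gas phase that comes to 16.0 kcal/mol.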